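A forecaster approaching this case had the structures, the list of bonds that change, the level and the medium before it. It had no energy, no length at the saddle point, no charge and no orbital from the calculation. The reaction as drawn is `[BH3-:4][NH3+:1].Fc1cccc([CH:2]=[O:5])c1>>[BH2:4][NH2:1].Fc1cccc([CH2:2][OH:5])c1`. The step drawn here, read from left to right, is a transfer of two hydrogens from an amine borane to a carbonyl group. Partner A is `[BH3-:4][NH3+:1]`, which bears N1, B4, H4 and H1, and partner B is `[O:5]=[CH:2]c1cccc(F)c1`, which bears C2 and O5.

In partner A, B4 and N1 are joined, B4 carries a formal negative charge and N1 a formal positive one. H4 is one of the hydrogens on B4, and H1 is one of the hydrogens on N1. In partner B, C2 is double-bonded to O5 and stands on a benzene ring, with a fluorine in the meta position. Two bonds form, H1-O5 and H4-C2, and two break, H1-N1 and B4-H4. C2-O5 drops to a single bond.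

The forecaster pictured H4 moving to C2 and H1 moving to O5 within a single cyclic arrangement. The forecaster reasoned that H4 would carry negative character and would be attracted to the electrophilic C2, and that H1 would carry positive character and would be attracted to the basic O5. The forecaster judged that this matching of polarities should restrain the barrier. The forecaster expected the tight cyclic arrangement to add an entropic cost on top of the electronic barrier. The forecaster reasoned that the hydride movement would be the more advanced of the two transfers, because the B4-H4 bond would be weak and the forming carbon-hydrogen bond would be strong. The proton transfer to O5 was expected to lag and to finish only as alkoxide character developed. The B4-H4 bond should therefore be noticeably stretched, and the H1-O5 distance should still be fairly long. The forecaster judged the heavy atoms to lie roughly midway between reactant and product, and it concluded that the transition state would be central.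

In the calculation, the path runs in one stage. How high is the climb? Energies are given in free energy (low modes after Grimme, 1 atm) at ωB97M-V/def2-TZVP//B3LYP-D3(BJ)/def2-SVP in the gas phase, unless something else is named, and a barrier is counted from the complex of the two partners. With the saddle point and the minima on both sides kept as optimised at B3LYP-D3(BJ)/def2-SVP, the barrier in free energy (low modes after Grimme, 1 atm) above the complex of the two partners in the gas phase comes to 12.6 kcal/mol at B3LYP-D3(BJ)/def2-SVP, 14.5 kcal/mol at ωB97X-D/6-311+G(d,p), 13.7 kcal/mol at ωB97X-D/def2-SVP, 14.9 kcal/mol at ωB97X-D/def2-TZVP and 15.3 kcal/mol at ωB97M-V/def2-TZVP. The blind forecast of 22.0 kcal/mol for the barrier in free energy (low modes after Grimme, 1 atm) above the complex of the two partners at ωB97M-V/def2-TZVP//B3LYP-D3(BJ)/def2-SVP in the gas phase lies 6.7 kcal/mol over the calculated value. Across the whole step the calculation has a reaction energy in free energy (low modes after Grimme, 1 atm) between the minima at the two ends of the path at ωB97M-V/def2-TZVP//B3LYP-D3(BJ)/def2-SVP in the gas phase that comes to -14.9 kcal/mol. For the partners as separate molecules, the gap from the HOMO of partner A to the LUMO of partner B at B3LYP-D3(BJ)/def2-SVP, 5.2 eV, is smaller than the gap from the HOMO of partner B to the LUMO of partner A at B3LYP-D3(BJ)/def2-SVP, 7.5 eV.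

What does the saddle point look like? Start with the bond that H1 makes to O5. The optimised structures give H1-O5 at 0.97 Å at the product end of the path and H1-O5 at 1.33 Å at the transition state. The forecast of 1.45 Å for H1-O5 is 0.12 Å longer than the calculated value. Next comes the bond that H4 leaves on boron, which shows B4-H4 at 1.23 Å at the reactant end of the path and B4-H4 at 1.37 Å at the transition state. The forecast of 1.35 Å for B4-H4 is 0.02 Å shorter than the calculated value and counts as a hit. The bond that H1 leaves on nitrogen shows H1-N1 at 1.04 Å at the reactant end of the path and H1-N1 at 1.17 Å at the transition state. The bond that H4 makes to carbon shows H4-C2 at 1.11 Å at the product end of the path and H4-C2 at 1.41 Å at the transition state.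

Electronic structure adds a second view of the same point. The bond orders are of Wiberg's kind, in the IAO basis and the charges are IAO charges, at B3LYP-D3(BJ)/def2-SVP. Among the bonds that form, the bond order of H1-O5 at the transition state, 0.32, is smaller than that of H4-C2, 0.41. Among the bonds that break, the bond order of B4-H4 at the transition state, 0.51, is smaller than that of H1-N1, 0.58. The C2-O5 bond has a bond order of 1.36 for C2-O5 at the transition state, and the B4-N1 bond has a bond order of 0.92 for B4-N1. Between the partners, partner A has given up 0.27 e of charge at the transition state, and partner B has taken up 0.27 e of charge at the transition state.

How far has each bond come? For the hydrogen H1, H1-O5 has covered 32% of the way to its product bond order at the transition state, and H1-N1 has covered 31% of the way to its product bond order. For the hydrogen H4, H4-C2 has covered 44% of the way to its product bond order, and B4-H4 has covered 47% of the way to its product bond order. On average the four forming and breaking bonds stand at 39% of their change in bond order, with a synchronicity of 0.88 at the transition state. The blind forecast that the transition state would be central does not hold: the saddle point is early.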